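`CCOC(=O)[C@@H:3]1[CH2:2][C:1](c2ccccc2)=[N:9]1`

The one bond that has to break is C2-C3, in the reaction `CCOC(=O)[C@@H:3]1[CH2:2][C:1](c2ccccc2)=[N:9]1>>CCOC(=O)/[CH:3]=[N:9]\[C:1](c1ccccc1)=[CH2:2]`. No two atoms that stand apart on the left are joined on the right. C2-C1 rises to a double bond, N9-C3 rises to a double bond, and C1-N9 drops to a single bond. The reactant holds a four-membered ring of three carbon atoms and one nitrogen atom, next to a phenyl ring and an ethyl ester. Within that ring, C1 carries the phenyl group and is drawn double to N9, C3 carries the ester group and one hydrogen, and C2 is a methylene group between C1 and C3. On the right the chain is open: N9 stands between C3 and C1, and C2 is a methylene end on C1. C3 still carries the ester group, C1 the phenyl group. C3 is a stereocentre on the left and the end of a double bond on the right.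

The step drawn here, read from left to right, is a four-electron ring opening of a 1-azetine.

Two conventions are needed for what comes. For the energies, what follows is electronic energy at B3LYP-D3(BJ)/def2-SVP in the gas phase wherever nothing else is named, with each barrier counted from the minimum at the reactant end of the path. For the bonds, charges are IAO charges and bond orders are Wiberg bond orders in the IAO basis.

Where does the transition state lie? The transition state lies at 44% of the stretch of the path in which the bonds change. On its character, judged by how far the bond changes have come, the transition state is central. As for the course of the reaction, the path has a single stage. Where on that stretch has C2-C3 gone through half of its change? C2-C3 is half changed at 45% of the stretch of the path in which the bonds change.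

At the saddle point the bond to look at is C2-C3, which joins the methylene carbon to the carbon that carries the ester group. 44% into the stretch of the path in which the bonds change, the electronic energy at B3LYP-D3(BJ)/def2-SVP in the gas phase stands at 32.4 kcal/mol above the minimum at the reactant end of the path; C2-C3 is 2.15 Å long (bond order 0.52). How high is the climb to that saddle point? In the calculation, the climb comes out as a barrier in electronic energy above the minimum at the reactant end of the path at B3LYP-D3(BJ)/def2-SVP in the gas phase that comes to 32.4 kcal/mol. Beside it stands a barrier in electronic energy above the minimum at the reactant end of the path at ωB97M-V/def2-TZVP//B3LYP-D3(BJ)/def2-SVP in the gas phase that comes to 36.4 kcal/mol.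

Then the atoms to look at are C2 and C3 again, the two ends of the breaking bond. 96% into the stretch of the path in which the bonds change, the electronic energy at B3LYP-D3(BJ)/def2-SVP in the gas phase stands at 10.1 kcal/mol above the minimum at the reactant end of the path; C2-C3 is 2.67 Å long (bond order 0.09). At 96% of that stretch the path is not yet at its end: the energy there lies 8.0 kcal/mol above the minimum at the product end of the path. The calculation gives a 2.1 kcal/mol reaction energy in electronic energy between the minima at the two ends of the path at B3LYP-D3(BJ)/def2-SVP in the gas phase.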